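`C/[N:2]=[N+:4](\C)[N-:6]c1ccccc1.Cl[C:7]#[CH:8]>>C[N:2]1[N:4](C)[N:6](c2ccccc2)[CH:8]=[C:7]1Cl`

`CCOC(=O)[N-:6]/[N+:4](C)=[N:2]/C.Cl[C:7]#[CH:8]>>CCOC(=O)[N:6]1[N:4](C)[N:2](C)[C:7](Cl)=[CH:8]1`

Read from left to right, both reactions drawn here are of one class: each is a 1,3-dipolar cycloaddition of an azimine to an alkyne.

The single change between the two structures is the group on N6: the phenyl member carries a phenyl ring there, bound through a ring carbon, and the ethoxycarbonyl member carries an ethoxycarbonyl group, bound through its carbonyl carbon. Everything else in the two azimines is shared. Each is a chain of three nitrogens, N2, N4 and N6, with a methyl group on N2 and another on N4. As drawn, N2 is doubly bonded to N4, N4 bears the positive charge and N6 the negative one. The partner in both members is one alkyne, with chlorine on C7 and hydrogen on C8. Two bonds form: N2-C7 and N6-C8. The two ends of the nitrogen chain thus take up the two alkyne carbons. N2-N4 drops to a single bond, and the triple bond C7-C8 becomes a double bond. The varied group sits directly on N6, an atom that gains a bond. Each product is a neutral five-membered ring of N2, N4, N6, C8 and C7, with its three nitrogens in a row and the ring double bond between the two carbons.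

For either member a barrier is the height above the separated molecules; every barrier below is an electronic energy at B3LYP-D3(BJ)/def2-SVP; no lower barrier is named where the two lie within 1.0 kcal/mol; no structure is optimised anew in the solvent model: the geometries are the gas-phase ones.

In the gas phase, the phenyl member has a barrier of 11.4 kcal/mol and the ethoxycarbonyl member one of 4.8 kcal/mol, a gap of 6.6 kcal/mol with the ethoxycarbonyl member as the lower.

In a conductor-like polarizable continuum model of acetonitrile the calculation gives 13.7 kcal/mol for the phenyl member and 9.2 kcal/mol for the ethoxycarbonyl member; the ethoxycarbonyl member's is the lower by 4.5 kcal/mol.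

Going from the gas phase to the conductor-like model of acetonitrile, the barrier of the phenyl member moves by +2.3 kcal/mol, that of the ethoxycarbonyl member by +4.4 kcal/mol; with its sign, as the ethoxycarbonyl member's barrier less the phenyl member's, the gap reads -6.6 kcal/mol and then -4.5 kcal/mol: a move of 2.1 kcal/mol.

Among 354 counted pairs that 297 reactions of the class form, barriers move by 3.7 kcal/mol in the median, gaps by 1.1 kcal/mol, each taken without its sign; in eight of ten pairs the gap moves by 2.1 kcal/mol at most; of the 213 pairs whose gap is called in the gas phase, the order in the conductor-like model of acetonitrile is the same in 173, the reverse in 2 and too close to call in 38; this pair is one of those counted.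

When a further pair of the class is taken up, carry the gap over from the gas phase to the conductor-like model of acetonitrile unchanged and allow 2.1 kcal/mol, which covers eight cases of ten; against a gap's 1.1 kcal/mol, a barrier's own median move is 3.7 kcal/mol: twice as much or more; these numbers are on the change of medium alone, not on how true the continuum model is.

The gap of this pair moves by 2.1 kcal/mol, which lies within the 2.1 kcal/mol that covers eight cases of ten; the order of the two holds, with the ethoxycarbonyl member the lower in the gas phase as in the conductor-like model of acetonitrile.

How often such an estimate holds was counted on some computed cases of the class; for further cases it may hold less often.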